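`O=c1o[cH:6][cH:7][cH:9][cH:1]1.COC[CH:4]=[CH2:8]>>COC[C@H:4]1[C@H:6]2OC(=O)[C@H:1]([CH:9]=[CH:7]2)[CH2:8]1`

`O=c1o[cH:6][cH:7][cH:9][cH:1]1.C1CC1[CH:4]=[CH2:8]>>O=C1O[C@H:6]2[CH:7]=[CH:9][C@@H:1]1[CH2:8][C@H:4]2C1CC1`

The two reactions shown share their class: either one, taken from left to right as drawn, is a Diels-Alder reaction of a 2-pyrone with an alkene.

On the left-hand side of both reactions stands the same pyrone, a six-membered ring of one oxygen and five carbons, with the carbonyl group on a carbon next to the ring oxygen. Its remaining ring carbons run C6, C7, C9, C1: C6 is bonded to the ring oxygen and C1 to the carbonyl carbon. Beside it stands an alkene with the double bond C8-C4, C8 being the methylene end. The right-hand side of each reaction is one molecule, a bridged bicyclic lactone with C1 and C6 as bridgeheads. It has two bonds that the left-hand side lacks, C1-C8 and C6-C4. No pair of bonded atoms is parted. C8-C4, C1-C9 and C7-C6 each drop to a single bond, and C9-C7 rises to a double bond. The one group changed is the group on C4, methoxymethyl in the methoxymethyl member and cyclopropyl in the cyclopropyl member. On the left-hand side it stands on C4, an atom of the alkene double bond. On the right-hand side it stands on the same atom, a ring carbon bonded to C6 and C8. In the methoxymethyl member a methylene carbon joins C4, and the ether oxygen stands on that methylene carbon. In the cyclopropyl member a carbon of the cyclopropyl ring joins C4.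

For both members the reaction energy is taken between the separate, relaxed molecules of the two sides, right-hand side less left-hand side; the structures of reactants and products were optimised once, at B3LYP-D3(BJ)/def2-SVP, and both levels use them; a difference of 1.0 kcal/mol or less is too close to call; above that, the lower reaction energy is the more negative or less positive one; the four reaction energies are electronic energies, computed for the gas phase. Taken at B3LYP/def2-SVP, the reaction energy is -20.6 kcal/mol in the methoxymethyl member's case and -16.9 kcal/mol in the cyclopropyl member's: a difference of 3.7 kcal/mol, and the methoxymethyl member lies lower. The methoxymethyl member's reaction energy at B3LYP-D3(BJ)/def2-SVP amounts to -28.9 kcal/mol, the cyclopropyl member's to -25.5 kcal/mol; the methoxymethyl member's reaction energy is the lower of the two, by 3.4 kcal/mol. The cyclopropyl member's reaction energy less the methoxymethyl member's equals the energy of an exchange on paper, in which the cyclopropyl member's reaction runs forwards and the methoxymethyl member's backwards. On going from B3LYP/def2-SVP to B3LYP-D3(BJ)/def2-SVP the reaction energy of the methoxymethyl member shifts by -8.3 kcal/mol, the one of the cyclopropyl member by -8.6 kcal/mol; the difference reads +3.7 kcal/mol at B3LYP/def2-SVP and +3.4 kcal/mol at B3LYP-D3(BJ)/def2-SVP and so changes by 0.3 kcal/mol. From 125 reactions of this class 178 pairs were formed and counted: a pair's difference changes by a median of 0.7 kcal/mol, against 9.7 kcal/mol for a reaction energy alone, both as sizes; in eight pairs out of ten the change is 1.2 kcal/mol or less; 131 pairs can be ranked at B3LYP/def2-SVP, and at B3LYP-D3(BJ)/def2-SVP the ranking is unchanged in 112, reversed in none and lost, as too close, in 19; that count includes this pair. For a pair of the class that was not counted, carry the difference at B3LYP/def2-SVP over unchanged; eight times out of ten the difference at B3LYP-D3(BJ)/def2-SVP lies within 1.2 kcal/mol of that; the lower member stays the lower in 112 of 131 pairs that can be ranked; for a single reaction energy the median shift is 9.7 kcal/mol, two times the difference's 0.7 kcal/mol or more; agreement between the two settings is counted; the accuracy of either level is a separate matter. This pair: a change of 0.3 kcal/mol in the difference, within the 1.2 kcal/mol that covers eight pairs in ten; the methoxymethyl member stays the lower member, at B3LYP/def2-SVP and at B3LYP-D3(BJ)/def2-SVP.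

How often such an estimate holds was counted on some computed cases of the class; for further cases it may hold less often.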